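`CC(C)(C)[C:5](=O)[O:9]/[C:6](C)=[CH:3]\[C:1](C(F)(F)F)=[O:2]>>CC(C)(C)[C:5](=O)[O:2]/[C:1](C(F)(F)F)=[CH:3]\[C:6](C)=[O:9]`

`C/[C:6](=[CH:3]/[C:1](C(F)(F)F)=[O:2])[O:9][C:5](=O)C1CC1>>C[C:6](/[CH:3]=[C:1](/C(F)(F)F)[O:2][C:5](=O)C1CC1)=[O:9]`

The two reactions drawn here belong to one class: read from left to right, each is a 1,5-shift of an acyl group between the two oxygens of an enol ester of a 1,3-dicarbonyl compound.

The single change between the two structures is the group on C5: a tert-butyl group in the tert-butyl member, a cyclopropyl group in the cyclopropyl member. The rest of the two reactants is identical. In each, the carbonyl carbon C5 is bonded to O9, and O9 is bonded to C6, which carries a methyl group and a double bond to C3. C3 bears a hydrogen and is bonded to C1, a ketone carbon with a trifluoromethyl group and a double bond to O2. In both reactions O2-C5 forms and O9-C5 breaks. Along the chain between the two oxygens the drawn bonds are rearranged: C6-O9 rises to a double bond, C3-C6 drops to a single bond, C1-C3 rises to a double bond and O2-C1 drops to a single bond. The changed group is bonded directly to C5, the one atom shared by the bond that forms and the bond that breaks. Each product is an enol ester with its acyl group on O2. In it, C1 carries the trifluoromethyl group and the double bond to C3, and C6 is the carbonyl carbon of a methyl ketone, double-bonded to O9.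

One set of geometries, from the gas phase, serves both media; either member's barrier starts from the reactant at its lowest located minimum; every barrier below is an electronic energy at B3LYP-D3(BJ)/def2-SVP; a gap is called only where it is larger than 1.0 kcal/mol. In the gas phase the barrier is 12.2 kcal/mol for the tert-butyl member and 14.8 kcal/mol for the cyclopropyl member, a gap of 2.6 kcal/mol with the tert-butyl member as the lower. In a conductor-like polarizable continuum model of acetonitrile one finds a barrier of 13.4 kcal/mol for the tert-butyl member and of 15.5 kcal/mol for the cyclopropyl member; the gap is 2.1 kcal/mol, and the lower barrier is the tert-butyl member's. With the change of medium the tert-butyl member's barrier moves by +1.2 kcal/mol and the cyclopropyl member's by +0.7 kcal/mol; the gap, the cyclopropyl member's barrier less the tert-butyl member's, goes from +2.6 kcal/mol to +2.1 kcal/mol: a move of 0.5 kcal/mol. Over 311 counted pairs, made of 235 reactions of this class, the median size of a barrier's move is 0.5 kcal/mol, that of a gap's move 0.3 kcal/mol; 0.8 kcal/mol or less holds for eight of ten gaps; among the 175 pairs with a called gap in the gas phase the order is the same in the conductor-like model of acetonitrile for 149, the other way round for none and too close to call for 26; the count holds this pair too. Where a further pair of the class comes in, what the gap is in the gas phase serves as the estimate in the conductor-like model of acetonitrile, and 0.8 kcal/mol is what eight of ten keep within; the barriers themselves move somewhat further: 0.5 kcal/mol in the median against 0.3 kcal/mol, less than twice as far; these numbers leave aside how near the continuum model comes to the truth. For this pair the gap's move is 0.5 kcal/mol: within the 0.8 kcal/mol of eight in ten; and the order stands: the lower barrier is the tert-butyl member's in the gas phase and in the conductor-like model of acetonitrile.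

How often such an estimate holds was counted on some computed cases of the class; for further cases it may hold less often.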